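Notes to self, reading the drawing first: `C[C:3](=[O:1])[C:8](C1CCC1)=[C:9]=[O:10].C[C:5]#[C:7]C>>C[c:3]1[o:1][c:5](C)[c:7](C)[c:9](=[O:10])[c:8]1C1CCC1`. In the left molecule, `C[C:3](=[O:1])[C:8](=[C:9]=[O:10])C1CCC1`, C3 bears a methyl group and is double-bonded to O1. C3 is joined to C8, which bears the cyclobutyl group. C8 is double-bonded to C9, the central ketene carbon, and C9 is double-bonded to O10. In the second molecule, `C[C:5]#[C:7]C`, C5 and C7 are the two carbons of the triple bond, each with one methyl group. Two bonds form, O1-C5 and C9-C7, and they close a ring through O1, C3, C8, C9, C7 and C5. As drawn, from left to right, this step is a [4+2] cycloaddition of an alpha-oxoketene with an alkyne to a 4H-pyran-4-one.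

From the structures one would expect the two new bonds to be very unequal. The forecaster reasoned that C9 should be a strongly electrophilic, almost cationic centre. It thought the alkyne would attack that centre readily, and that the methyl groups would make the alkyne a better donor. It argued that O1 would be a weak nucleophile. The forecaster reasoned that a bond from O1 to C5 should be harder to make, since the charge developing at C5 would be poorly stabilized by its methyl group. The forecaster concluded that C9-C7 should change before O1-C5. It expected O1-C5 to close afterwards in a second phase, and it pictured a single saddle on a path in two stages. The forecaster reasoned that the unactivated alkyne and the lagging second bond should hold the barrier up. It reasoned that the downhill step should pull the transition state toward the early side. It thought the bending of the ketene at C9 should pull it back toward the midpoint. It concluded that the transition state would be central.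

For the path itself, energies are given in electronic energy at B3LYP-D3(BJ)/def2-SVP in the gas phase, unless something else is named, and a barrier is counted from the complex of the two partners. Bond orders are Wiberg bond orders in the IAO basis. The atoms to watch are O1 and C5, and C9 and C7: at 3% of the stretch of the path in which the bonds change the electronic energy at B3LYP-D3(BJ)/def2-SVP in the gas phase is 14.7 kcal/mol above the complex of the two partners, with O1-C5 at 2.60 Å (bond order 0.02), C9-C7 at 2.43 Å (0.10).

Where does the transition state lie? The transition state lies at 35% of the stretch of the path in which the bonds change. The saddle point carries a barrier of 21.7 kcal/mol in electronic energy above the complex of the two partners at B3LYP-D3(BJ)/def2-SVP in the gas phase. Beside it stands a barrier of 27.5 kcal/mol in electronic energy above the complex of the two partners at ωB97M-V/def2-TZVP//B3LYP-D3(BJ)/def2-SVP in the gas phase. On the height: the blind forecast of 24.0 kcal/mol for the barrier in electronic energy above the complex of the two partners at B3LYP-D3(BJ)/def2-SVP in the gas phase lies 2.3 kcal/mol over the calculated value. For the placing of that saddle point, the blind forecast that the transition state would be central does not hold: judged by how far the bond changes have come, the transition state is early.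

Do C9-C7 and O1-C5 change together or one after the other? The forecast that C9-C7 would change before O1-C5 along the path holds: along the path O1-C5 lags behind C9-C7. Bond by bond, C9-C7 reaches half of its change at 39% of the stretch of the path in which the bonds change, and O1-C5 reaches half of its change at 68% of that stretch. The blind forecast that the path would run in two stages does not hold: along the path the bonds change in one stage.

Back to the same four atoms, O1 and C5, C9 and C7: at 74% of the stretch of the path in which the bonds change the electronic energy at B3LYP-D3(BJ)/def2-SVP in the gas phase is 5.3 kcal/mol above the complex of the two partners, with O1-C5 at 1.85 Å (bond order 0.64), C9-C7 at 1.54 Å (0.90). At 74% of that stretch the path is not yet at its end: the energy there lies 61.7 kcal/mol above the minimum at the product end of the path. The step has a reaction energy of -56.4 kcal/mol in electronic energy between the minima at the two ends of the path at B3LYP-D3(BJ)/def2-SVP in the gas phase.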